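On the chain of `C[CH:4]=[N+:8]=[N-:5]`, C4 carries a methyl group and a hydrogen, N8 stands in the middle with a formal plus charge, and N5 stands at the end with a formal minus charge and no substituent. The triple bond of `Brc1ccc(C[C:9]#[CH:3])cc1` has C3 at its end with one hydrogen, and C9, which carries the methylene group leading to the bromophenyl ring. Either end of the chain can meet either end of the triple bond.

Which end goes to which? One way is drawn as `C[CH:4]=[N+:8]=[N-:5].Brc1ccc(C[C:9]#[CH:3])cc1>>C[C@H:4]1[N:8]=[N:5][C:9](Cc2ccc(Br)cc2)=[CH:3]1`. Here C4-C3 and N5-C9 form, and the carbon with the methylene group ends up bonded to nitrogen: this is the substituted carbon at nitrogen path. The other way is drawn as `C[CH:4]=[N+:8]=[N-:5].Brc1ccc(C[C:9]#[CH:3])cc1>>C[C@@H:4]1[N:8]=[N:5][CH:3]=[C:9]1Cc1ccc(Br)cc1`. Here C4-C9 and N5-C3 form, and the same carbon ends up bonded to carbon: this is the substituted carbon at carbon path. Each way makes two new bonds and closes a ring of five atoms, and in each C4-N8 drops to a single bond and C3-C9 drops to a double bond. Three things stay open. How far have the new bonds come at each saddle point? How high is each barrier? Can the two paths be told apart?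

At each saddle point the reacting atoms form a ring of five atoms. For the question of progress, by bond order is meant the Wiberg bond order in the IAO basis, at B3LYP-D3(BJ)/def2-SVP. Take the path that joins N5 to C9. Its optimised structure has lengths of 2.23 Å for C4-C3 and 2.39 Å for N5-C9 at the transition state of the substituted carbon at nitrogen path, and the two forming bonds have made 25% of their change in bond order on average. The path that joins N5 to C3 has lengths of 2.27 Å for C4-C9 and 2.31 Å for N5-C3 at the transition state of the substituted carbon at carbon path, and the two forming bonds have made 27% of their change in bond order on average. Where do these structures stand along their paths? The transition state is early in both paths.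

How high are the two saddle points? For the energies, the setting, unless another is named: electronic energy, ωB97M-V/def2-TZVP//B3LYP-D3(BJ)/def2-SVP, the gas phase, with a barrier measured from the separated molecules. In the calculation, the barrier in electronic energy above the separated molecules at ωB97M-V/def2-TZVP//B3LYP-D3(BJ)/def2-SVP in the gas phase on the substituted carbon at carbon path, 13.9 kcal/mol, and that on the substituted carbon at nitrogen path, 14.1 kcal/mol, are about the same.

Can the two paths be told apart? The barrier in electronic energy above the separated molecules at ωB97M-V/def2-TZVP//B3LYP-D3(BJ)/def2-SVP in the gas phase of the substituted carbon at nitrogen path and that of the substituted carbon at carbon path lie 0.2 kcal/mol apart, which counts as about the same. As for the two paths, the substituted carbon at carbon path and the substituted carbon at nitrogen path lie too close to name a winner.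

What of the two rings that result? Each carries the methylene group on C9, with C9 joined to N5 in one ring and to C4 in the other. By the calculation, the reaction energy in electronic energy between the separate, relaxed molecules of the two sides at ωB97M-V/def2-TZVP//B3LYP-D3(BJ)/def2-SVP in the gas phase on the substituted carbon at nitrogen path, -60.5 kcal/mol, is lower than that on the substituted carbon at carbon path, -59.3 kcal/mol.

What sets the two saddle points apart? The share of change made by the new bonds comes next, and here the mean share of their change in bond order that the two forming bonds have made at the transition state of the substituted carbon at carbon path, 27%, and that at the transition state of the substituted carbon at nitrogen path, 25%, are about the same. How evenly do the two new bonds of each path advance? The synchronicity at the transition state of the substituted carbon at carbon path, 0.89, is larger than that at the transition state of the substituted carbon at nitrogen path, 0.82.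

One question remains: what do the barriers look like at the level of the geometries? There, the barrier in electronic energy above the separated molecules at B3LYP-D3(BJ)/def2-SVP in the gas phase on the substituted carbon at carbon path, 10.5 kcal/mol, and that on the substituted carbon at nitrogen path, 10.9 kcal/mol, are about the same.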